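I start with what stays the same on both sides.

`c1ccc2c(c1)CC[C@@H](c1ccncc1)[C:1]2=[O:3].[RuH2:6]<-1<-2(<-[C-]#[O+])<-[P](C(C)C)(CC[NH:5]1CC[P]2(C(C)C)C(C)C)C(C)C>>c1ccc2c(c1)CC[C@@H](c1ccncc1)[C@H:1]2[O-:3].[RuH+:6]<-1<-2(<-[C-]#[O+])<-[P](CC[NH:5]1CC[P]2(C(C)C)C(C)C)(C(C)C)C(C)C`

The benzene ring and the six-membered ring fused to it stay. The pyridine ring stays on the carbon beside C1. Ru6 keeps its other hydride. I read the drawing next. An arrow in the drawing is a bond whose two electrons come from the ligand. In the starting complex Ru6 carries carbon monoxide and an amine pincer with two diisopropylphosphino arms. Both geometries and energies were computed with the neural network potential OrbMol v2. At the start the two molecules lie together as one complex. Now I look at what moves. As drawn, C1-H6 forms while Ru6-H6 breaks. In kind, the step is a hydride transfer from ruthenium to a carbonyl carbon, which gives an ion pair. I keep H5 in view too, on N5, with O3 on C1.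

The forecaster was given the drawing, the kind of step, the method and a note on the starting form, but no number. The forecaster reasoned that the hydrides opposite each other on the metal pushed each other off strongly, leaving H6 unusually hydridic, while the phosphine arms and the amine kept the metal electron-rich against the pull of the carbon monoxide. It expected H5 to hold the ketone in place through O3, with the transfer outside the coordination sphere and a hydrogen bond easing the growing negative charge on O3. It judged that conjugation and the ring substituent cost the aryl ketone some reactivity, and that the electron-poor pyridyl group beside C1 helped a little. It reasoned that charge separation in the gas phase carried a heavy penalty, but that the contact between the alkoxide and H5 recovered much of that cost. It expected a mildly uphill step, as a strong metal-hydride bond was traded for a carbon-hydrogen bond while an ion pair was created. It judged the saddle point somewhat late but the barrier modest, the hydride being so activated, with Ru6-H6 stretched and C1-H6 still well short of a full bond.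

Now I check the calculation, geometry first. C1-H6 is 1.59 Å at the top, and at the top Ru6-H6 measures 1.79 Å. On C1-H6 at the saddle point the forecaster offered 1.55 Å, which is 0.04 Å too short. The forecast of 1.85 Å for Ru6-H6 in the transition state was 0.06 Å too long. I turn to the oxygen. O3···H5 comes to 1.92 Å at the top, and N5-H5 is 1.03 Å at the top. O3-C1 is 1.26 Å at the top, and Ru6-N5 stands at 2.18 Å at the top. I check the angles as well. The angle Ru6-H6-C1 is 140° at the top, and the angle N5-H5-O3 measures 149° at the top. At the end H6 still bridges to Ru6, though no bond is drawn. H5 stays on N5, and at the end it holds O3 in an ion pair, and its own move was not followed. Just this one step of the cycle was calculated. Bond lengths at the start and the end are left out, as too few were checked.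

Energies remain. OrbMol v2 imitates ωB97M-V/def2-TZVPD, and a small network trained at this level on like steps corrected its electronic energies. Zero-point energy is not part of the electronic energies, while a hydrogen moves in this step. The scale is gas-phase electronic energy, from the starting form. The path crosses a saddle point 10.3 kcal/mol above the start. The start is one located arrangement of the partners, in one conformer, which need not be the lowest. The end lies 6.4 kcal/mol above the start. I also note a return barrier of 3.9 kcal/mol. For the barrier the forecast stood at 11.0 kcal/mol, 0.7 kcal/mol too high. The guess for end minus start, 5.0 kcal/mol, was 1.4 kcal/mol too low.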